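The bonds to be made and broken are named here by the atom labels of the reaction as drawn, `C[N-:6][N+:8]#[C:7]C(F)(F)F.Clc1ccc(C[C:2]#[CH:3])cc1>>C[n:6]1[n:8][c:7](C(F)(F)F)[cH:3][c:2]1Cc1ccc(Cl)cc1`. As drawn, from left to right, this step is a 1,3-dipolar cycloaddition of a nitrile imine to an alkyne. Two bonds form, C7-C3 and N6-C2. No pair of atoms bonded on the reactant side comes apart on the product side. The nitrile imine, `C[N-:6][N+:8]#[C:7]C(F)(F)F`, is an open chain that runs through N6, N8 and C7. N6 carries a methyl group and a formal negative charge, N8 carries a formal positive charge and is joined to C7 by a triple bond, and C7 carries the trifluoromethyl group. The alkyne, `[CH:3]#[C:2]Cc1ccc(Cl)cc1`, has its triple bond between C2 and C3 at the end of the molecule. C3 carries a hydrogen, and C2 carries a methylene group that links it to a benzene ring with chlorine para to that methylene. The product, `C[n:6]1[n:8][c:7](C(F)(F)F)[cH:3][c:2]1Cc1ccc(Cl)cc1`, is a pyrazole, a five-membered ring of N6, N8, C7, C3 and C2 with no formal charge on any atom. The new bonds pair the carbon bearing the trifluoromethyl group with the carbon bearing the hydrogen, and the nitrogen bearing the methyl group with the carbon bearing the methylene. In a Kekulé drawing of the ring, C7-N8 is a double bond where the nitrile imine has a triple bond, and C3-C2 is a double bond where the alkyne has a triple bond. Both levels are run on one set of geometries, from B3LYP-D3(BJ)/def2-SVP; a reaction energy is the difference between the separate, relaxed molecules of the two sides; all energies are electronic energies in the gas phase. From B3LYP-D3(BJ)/def2-SVP to B3LYP-D3(BJ)/def2-TZVP this step's reaction energy goes from -118.8 kcal/mol to -109.6 kcal/mol; the shift is +9.2 kcal/mol. Among the 384 steps counted for this class, the same change of level shifts the reaction energy by +8.7 kcal/mol in the median, by +7.9 kcal/mol to +10.2 kcal/mol in eight of ten; this step, one of those counted, lies inside that span. For a further step of this class, the reaction energy at B3LYP-D3(BJ)/def2-TZVP is estimated as the one at B3LYP-D3(BJ)/def2-SVP plus 8.7 kcal/mol, allowing 1.5 kcal/mol (how far the span above reaches from its median); such a margin covers the move from one level to the other and says nothing of the error left at the second. For this step the rule yields -118.8 kcal/mol plus 8.7 kcal/mol, that is -110.1 kcal/mol; the calculation at B3LYP-D3(BJ)/def2-TZVP has -109.6 kcal/mol; 0.5 kcal/mol apart, inside the margin.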